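`C[CH:6]=[C:2]=O.CC(C)(C)C[CH:5]=[O:4]`

C6 of `C[CH:6]=[C:2]=O` carries a methyl group and one hydrogen, and its double bond runs to C2, the carbon that also holds the ketene oxygen. C5 of `CC(C)(C)C[CH:5]=[O:4]` carries one hydrogen and a methylene group that leads on to a tert-butyl group, and its double bond runs to O4.

Which bonds have to change on the way to `C[C@@H:6]1[C:2](=O)[O:4][C@H:5]1CC(C)(C)C`? C6-C5 forms and C2-O4 forms. C6-C2 drops to a single bond, and C5-O4 drops to a single bond. The product as drawn contains a four-membered ring of three carbons and one oxygen.

Where do the structures of this step come from? The saddle point and the minima on both sides were optimised at B3LYP-D3(BJ)/def2-SVP. The levels B3LYP/6-31G(d) and ωB97M-V/def2-TZVP are single points on those geometries.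

How high is the barrier at each of these levels, what reaction energy does each give, and how far does each barrier lie from that of the geometry's own level? Energies are given in electronic energy at B3LYP-D3(BJ)/def2-SVP in the gas phase, unless something else is named, and a barrier is counted from the separated molecules.

What does the geometry's own level give for the saddle point? The calculation finds a barrier of 17.3 kcal/mol in electronic energy above the separated molecules at B3LYP-D3(BJ)/def2-SVP in the gas phase. For the step as a whole, it has a reaction energy in electronic energy between the separate, relaxed molecules of the two sides at B3LYP-D3(BJ)/def2-SVP in the gas phase that comes to -34.8 kcal/mol.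

What does the next level make of the same step? Single points on those geometries yield a barrier of 21.1 kcal/mol in electronic energy above the separated molecules at B3LYP/6-31G(d)//B3LYP-D3(BJ)/def2-SVP in the gas phase. The two sides of the reaction are separated by a reaction energy in electronic energy between the separate, relaxed molecules of the two sides at B3LYP/6-31G(d)//B3LYP-D3(BJ)/def2-SVP in the gas phase that comes to -30.3 kcal/mol. How large is the shift in the barrier? Set against B3LYP-D3(BJ)/def2-SVP, B3LYP/6-31G(d)//B3LYP-D3(BJ)/def2-SVP raises the barrier, counted from the separated molecules, by 3.7 kcal/mol, both in electronic energy in the gas phase.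

What remains is the third level. Single points on the same geometries yield a barrier of 22.1 kcal/mol in electronic energy above the separated molecules at ωB97M-V/def2-TZVP//B3LYP-D3(BJ)/def2-SVP in the gas phase. The two sides of the reaction are separated here by a reaction energy in electronic energy between the separate, relaxed molecules of the two sides at ωB97M-V/def2-TZVP//B3LYP-D3(BJ)/def2-SVP in the gas phase that comes to -35.2 kcal/mol. And the shift in this barrier? Set against B3LYP-D3(BJ)/def2-SVP, ωB97M-V/def2-TZVP//B3LYP-D3(BJ)/def2-SVP raises the barrier, counted from the separated molecules, by 4.8 kcal/mol, both in electronic energy in the gas phase.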